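Which bonds have to be made and which broken, and between which labelled atoms, in `CCOC(=O)[C:7](COC/[CH:3]=[CH:5]/[CH:2]=[CH2:6])=[CH2:4]>>CCOC(=O)[C@:7]12COC[C@H:3]1[CH:5]=[CH:2][CH2:6][CH2:4]2`?

The step drawn here, read from left to right, is an intramolecular Diels-Alder reaction.

Two bonds have to be made: C6-C4 forms and C3-C7 forms. Neither of the new bonds costs a molecule its connectivity, since no pair of bonded atoms comes fully apart. What gives way is one bond of each of three double bonds: C6-C2 drops to a single bond, C5-C3 drops to a single bond and C4-C7 drops to a single bond. C2-C5, drawn single in the reactant, rises to a double bond.

The reactant is one open-chain molecule that carries both reacting units. The diene runs C3, C5, C2, C6, with C2-C5 as the single bond between its two double bonds, and C5-C3 is drawn trans. C6 is a methylene end, while C5 and C2 bear one hydrogen each. C3 bears one hydrogen and the tether. The second unit is the double bond C4-C7. C4 is a methylene end. C7 bears no hydrogen; its substituents are an ethyl ester group, attached through the carbonyl carbon, and the tether. That tether is a methylene, an ether oxygen and a second methylene, three atoms in all between C7 and C3. The ester group and the ether oxygen appear unchanged on both sides of the arrow.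

The product is bicyclic. A six-membered carbon ring with one double bond, C2-C5, shares the new bond C3-C7 with a five-membered ring that contains the ether oxygen. C7 now bears four carbon substituents, the ester carbon among them, and C3 keeps its hydrogen; both are drawn as stereocentres.

Counted from the reactant at its lowest located minimum; in this class one molecule passes through the saddle point; all at B3LYP-D3(BJ)/def2-SVP in the gas phase, the geometries and harmonic frequencies too.

The energy that vibrations keep at absolute zero, the zero-point energy, differs between starting point and saddle point: that difference is added.

The barrier goes from 18.3 kcal/mol in electronic energy to 19.2 kcal/mol with zero-point energy: by +0.9 kcal/mol.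

338 reactions counted for the class: a median correction of +0.8 kcal/mol, four in five between +0.4 kcal/mol and +1.1 kcal/mol.

Adding 0.8 kcal/mol to the electronic barrier of each of these reactions gave the one with zero-point energy to within 0.4 kcal/mol in at least four cases in five: the margin to keep.

18.3 kcal/mol plus 0.8 kcal/mol makes 19.1 kcal/mol; computed: 19.2 kcal/mol; the gap, 0.1 kcal/mol, lies inside the margin.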